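`CC[C:4]#[N+:5][CH2-:7].FC(F)(F)[CH:1]=[CH2:8]>>CC[C:4]1=[N:5][CH2:7][CH2:8][C@@H:1]1C(F)(F)F`

`CC[C:4]#[N+:5][CH2-:7].C[Se][CH:1]=[CH2:8]>>CC[C:4]1=[N:5][CH2:7][CH2:8][C@@H:1]1[Se]C`

One class holds both reactions shown: taken from left to right as drawn, either one is a 1,3-dipolar cycloaddition of a nitrile ylide to an alkene.

The single change between the two reactions is the group on C1: the trifluoromethyl member has a trifluoromethyl group there, and the methylseleno member has a methylseleno group, bonded to C1 through selenium. The left-hand side of each member holds two molecules. One is the same nitrile ylide in both, with an ethyl group on C4, a positive formal charge on N5 and a negative one on C7. The other is an alkene whose double bond joins C1 and C8, and it is this alkene that bears the changed group. The right-hand side of each member is one molecule, a five-membered ring with one nitrogen atom and four carbon atoms. Its ring runs through C4, N5, C7, C8 and C1. This ring has two bonds that the left-hand side lacks, C4-C1 and C7-C8. C1-C8 drops to a single bond, the triple bond of the ylide is a double bond in the ring, and the formal charges are gone. The changed group is on C1 on both sides, directly on an atom whose bonds change: an alkene carbon on the left, a ring carbon bonded to C4 and C8 on the right.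

Either member's reaction energy is a difference between the separate, relaxed molecules of the two sides: right-hand side less left-hand side; reaction energies are ranked with their signs, the more negative being the lower, and not ranked at 1.0 kcal/mol or less apart; the structures of reactants and products were optimised once, at B3LYP-D3(BJ)/def2-SVP, and their harmonic frequencies come from that level too; the reaction energies compared come from the single level B3LYP-D3(BJ)/def2-SVP, for the gas phase; free energy is meant at 298.15 K, with each molecule as an ideal gas at 1 atm; both reactions join two molecules into one; the entropy lost with the free motion of two molecules enters only the free energy, with a plus sign.

The trifluoromethyl member has a reaction energy of -75.8 kcal/mol in electronic energy, the methylseleno member one of -74.0 kcal/mol; the two differ by 1.8 kcal/mol, with the trifluoromethyl member the lower.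

The trifluoromethyl member's reaction energy in free energy amounts to -56.0 kcal/mol, the methylseleno member's to -54.4 kcal/mol, so that the trifluoromethyl member lies 1.6 kcal/mol lower.

Run the methylseleno member's reaction forwards and the trifluoromethyl member's backwards, on paper: the energy of that exchange is the methylseleno member's reaction energy less the trifluoromethyl member's.

The trifluoromethyl member's reaction energy shifts by +19.8 kcal/mol between electronic energy and free energy; the methylseleno member's shifts by +19.6 kcal/mol; the difference between the two changes by 0.2 kcal/mol, from +1.8 kcal/mol to +1.6 kcal/mol.

From 315 reactions of this class 328 pairs were formed and counted: the median shift of a reaction energy is 19.5 kcal/mol in size, the median change of a difference 0.5 kcal/mol; eight in ten differences change by 0.9 kcal/mol or less; 225 pairs can be ranked in electronic energy, and in free energy the ranking is unchanged in 198, reversed in none and lost, as too close, in 27; this pair was itself counted for the class.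

Looking ahead to the next pair of this class, estimate the difference in free energy by the one in electronic energy; eight times out of ten the two lie within 0.9 kcal/mol; the lower member stays the lower in 198 of 225 pairs that can be ranked; one reaction energy alone shifts by 19.5 kcal/mol in the median, at least double the 0.5 kcal/mol of a difference; whether the harmonic treatment is right in itself, these counts do not say.

This pair's own difference changes by 0.2 kcal/mol between the two settings, within the rule's 0.9 kcal/mol; and the trifluoromethyl member keeps the lower reaction energy from electronic energy to free energy.

How often such an estimate holds was counted on some computed cases of the class; for further cases it may hold less often.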